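Notes to self. The bonds to make and break, read off `C[Si:6](C)(C)[N:3]1CC[C@@H](C(=O)C(F)(F)F)[C:9]1=[O:2]>>C[Si:6](C)(C)[O:2][C:9]1=[N:3]CC[C@H]1C(=O)C(F)(F)F`: Si6-O2 has to form and Si6-N3 has to break.

As drawn, from left to right, this step is a 1,3-shift of a silyl group from nitrogen to oxygen.

Start with the reactant. It is a five-membered lactam: the ring runs from N3 through two methylene carbons and a methine carbon to C9, and C9 is bonded back to N3. N3 has three bonds, to Si6, to C9 and to one of the ring methylene carbons, and it carries no hydrogen. Si6 bears three methyl groups, so the group on the ring nitrogen is a trimethylsilyl group. C9 is the lactam carbonyl carbon: it is double-bonded to O2 and single-bonded to N3 and to the methine carbon. O2 is bonded to C9 alone in the reactant.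

The methine carbon next to C9 is a stereocentre. It carries one hydrogen and a trifluoroacetyl group, which is a ketone carbonyl with a trifluoromethyl group on its far side. That ketone carbonyl and the trifluoromethyl group are outside the list of bonds that change, and so are the two ring methylene carbons.

In the product, O2 bears the trimethylsilyl group through the new Si6-O2 bond, and C9-O2 drops to a single bond. N3-C9 rises to a double bond, which lies inside the five-membered ring, and N3 now has no bond to silicon.

Both barriers are electronic energies in the gas phase, counted from the reactant at its lowest located minimum, on geometries from B3LYP-D3(BJ)/def2-SVP. Between B3LYP/def2-SVP and B3LYP-D3(BJ)/def2-SVP this step's barrier moves by +1.1 kcal/mol: from 28.1 kcal/mol to 29.2 kcal/mol. That move has a median of +1.0 kcal/mol in its class (77 steps computed alike) and runs from +0.5 kcal/mol to +1.5 kcal/mol in eight of ten: this step lies inside that span. The barrier at B3LYP/def2-SVP with the class's median added came within 0.5 kcal/mol of the barrier at B3LYP-D3(BJ)/def2-SVP in eight of ten or more of these steps: allow for as much on a next step of the class. On this step itself 28.1 kcal/mol with the median added gives 29.1 kcal/mol, 0.1 kcal/mol from the 29.2 kcal/mol at B3LYP-D3(BJ)/def2-SVP: within that allowance.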